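`C[N:9]1C(N)(N)N[CH:8]=[CH:1]1`

N9-C8 forms. That is the one new bond I have to make. C1-C8 drops to a single bond in the same step. Nothing is broken outright.

I look at the reactant, `C[N:9]1C(N)(N)N[CH:8]=[CH:1]1`. It is a ring of five atoms. N9 carries a methyl group. On one side N9 is bonded to the carbon with two amino groups. On the other side it is bonded to C1. C1 is doubly bonded to C8. C8 goes on to a ring nitrogen that carries a hydrogen, and that nitrogen closes the ring at the diamino carbon.

So N9 already holds C1, and C1 holds C8. If N9 also takes C8, the three atoms close on themselves. At the saddle point the reacting atoms N9, C8 and C1 form a ring of three atoms.

Now the product, `C[N@+:9]12C(N)(N)N[C@H:8]1[CH-:1]2`. N9 has four bonds to carbon and a formal positive charge. C1 keeps one hydrogen and carries a formal negative charge. C8 is now a stereocentre with one hydrogen. Charge is separated where the reactant was drawn neutral.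

How high is the barrier for such a closure? And how much does that number move when the level of theory changes?

I need a convention before any energy. I fix it once: what follows is electronic energy at B3LYP-D3(BJ)/def2-SVP in the gas phase wherever nothing else is named, with each barrier counted from the minimum at the reactant end of the path.

I begin at the geometry's own level, where the climb is a barrier in electronic energy above the minimum at the reactant end of the path at B3LYP-D3(BJ)/def2-SVP in the gas phase that comes to 91.5 kcal/mol. The far side of the step comes out as a 76.2 kcal/mol reaction energy in electronic energy between the minima at the two ends of the path at B3LYP-D3(BJ)/def2-SVP in the gas phase.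

Next I take the closest neighbour among the levels. I get a barrier in electronic energy above the minimum at the reactant end of the path at B3LYP/def2-SVP//B3LYP-D3(BJ)/def2-SVP in the gas phase that comes to 91.3 kcal/mol. For the difference, at B3LYP-D3(BJ)/def2-SVP, in electronic energy, the D3(BJ) dispersion term moves the barrier, counted from the minimum at the reactant end of the path, by 0.2 kcal/mol, which counts as about the same. The product end then stands at a 76.4 kcal/mol reaction energy in electronic energy between the minima at the two ends of the path at B3LYP/def2-SVP//B3LYP-D3(BJ)/def2-SVP in the gas phase.

Now a different level, as a single point on the optimised structures. What does it make of the same saddle point? The calculation finds a barrier in electronic energy above the minimum at the reactant end of the path at M06-2X/def2-TZVP//B3LYP-D3(BJ)/def2-SVP in the gas phase that comes to 91.1 kcal/mol. Against my starting level, going from B3LYP-D3(BJ)/def2-SVP to M06-2X/def2-TZVP//B3LYP-D3(BJ)/def2-SVP, in electronic energy in the gas phase, moves the barrier, counted from the minimum at the reactant end of the path, by 0.4 kcal/mol, which counts as about the same. For the step as a whole it yields a 72.6 kcal/mol reaction energy in electronic energy between the minima at the two ends of the path at M06-2X/def2-TZVP//B3LYP-D3(BJ)/def2-SVP in the gas phase.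

One level remains, again as a single point. Here the computed result is a barrier in electronic energy above the minimum at the reactant end of the path at ωB97M-V/def2-TZVP//B3LYP-D3(BJ)/def2-SVP in the gas phase that comes to 89.0 kcal/mol. The step as a whole comes with a 72.3 kcal/mol reaction energy in electronic energy between the minima at the two ends of the path at ωB97M-V/def2-TZVP//B3LYP-D3(BJ)/def2-SVP in the gas phase. And the shift of the barrier against where I started? I note that going from B3LYP-D3(BJ)/def2-SVP to ωB97M-V/def2-TZVP//B3LYP-D3(BJ)/def2-SVP, in electronic energy in the gas phase, lowers the barrier, counted from the minimum at the reactant end of the path, by 2.5 kcal/mol.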